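`C=[C:1]=[N:9]C(C)C.[CH4:7]`

On N9 sits an isopropyl group. N9 is double-bonded to C1, and C1 carries a methylene end through a second double bond. The other partner is plain methane, with nothing on C7 but hydrogens, H7 among them. As drawn, the reaction is `C=[C:1]=[N:9]C(C)C.[CH4:7]>>C=[C:1]([NH:9]C(C)C)[CH3:7]`. Reading the two sides, C7-C1 forms, N9-H7 forms and C7-H7 breaks, while N9-C1 drops to a single bond. The methylene end and the isopropyl group stay where they are drawn.

The forecaster reasoned that methane would be a poor partner, with a strong nonpolar bond to give up. It expected a tight ring of four atoms in which C7, H7, N9 and C1 would all interact at once. Such a ring should demand a barrier well above ordinary pericyclic values. The forecaster judged that H7 had no directional preference and expected C7-H7 and N9-H7 to change in lockstep. The forecaster reasoned that N9-H7 and C7-C1 would pay for C7-H7 and the weak part of the carbon-nitrogen double bond, and that this would pull the transition state toward the middle. It expected a single saddle with no intermediate.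

Unless something else is named, an energy here is an electronic energy at B3LYP-D3(BJ)/def2-SVP in the gas phase, and a barrier is counted from the complex of the two partners. The bond orders are of Wiberg's kind, in the IAO basis.

The atoms to watch are C7, H7 and N9. 3% into the stretch of the path in which the bonds change, the electronic energy at B3LYP-D3(BJ)/def2-SVP in the gas phase stands at 45.0 kcal/mol above the complex of the two partners; C7-C1 is 2.24 Å long (bond order 0.08), N9-H7 is 1.95 Å long (0.02), C7-H7 is 1.08 Å long (0.89).

Where does the transition state lie? The transition state lies at 64% of the stretch of the path in which the bonds change. The same three bonds, C7-C1, N9-H7 and C7-H7, are the ones to read at the top. 64% into the stretch of the path in which the bonds change, the electronic energy at B3LYP-D3(BJ)/def2-SVP in the gas phase stands at 82.0 kcal/mol above the complex of the two partners; C7-C1 is 1.85 Å long (bond order 0.55), N9-H7 is 1.46 Å long (0.27), C7-H7 is 1.29 Å long (0.40).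

How high is that climb? The calculation puts it at a barrier of 83.2 kcal/mol in electronic energy above the complex of the two partners at ωB97M-V/def2-TZVP//B3LYP-D3(BJ)/def2-SVP in the gas phase. The path's own figure is a barrier of 82.0 kcal/mol in electronic energy above the complex of the two partners at B3LYP-D3(BJ)/def2-SVP in the gas phase. The blind forecast of 66.0 kcal/mol for the barrier in electronic energy above the complex of the two partners at B3LYP-D3(BJ)/def2-SVP in the gas phase was 16.0 kcal/mol too low.

On the position of the saddle, the blind forecast that the transition state would be central holds: judged by how far the bond changes have come at the transition state, 47% on average (under 40% early, over 60% late), the transition state is central; the per cent of the stretch says where it lies on the way, which is another measure.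

Now the two bonds at H7, the atom that moves from C7 to N9. C7-H7 reaches half of its change at 60% of the stretch of the path in which the bonds change. N9-H7 reaches half of its change at 72% of that stretch. At the transition state, N9-H7 is less advanced than C7-H7. The blind forecast that the two bonds would change together along the path has the numbers leaning against it: they put C7-H7 ahead, though not by enough on every measure for a firm call.

As for the shape of the whole path, the forecast that the path would run in one stage holds: the path has a single stage.

At 64% of the stretch of the path in which the bonds change the path is not yet at its end: the energy there lies 103.3 kcal/mol above the minimum at the product end of the path. The calculation gives a reaction energy of -21.3 kcal/mol in electronic energy between the minima at the two ends of the path at B3LYP-D3(BJ)/def2-SVP in the gas phase.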